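Between my azide and my alkyne, which of the two possible ring closures has the lower barrier?

Good question. Let us go slowly and begin with the atoms, leaving the energies for later. The azide is `N#CC[N:3]=[N+:2]=[N-:8]`. Read along its chain: N3 carries the methylene group with the cyano group on it, N2 stands in the middle, and N8 is the bare terminal nitrogen. The alkyne is `c1ccc([C:7]#[CH:1])nc1`. Its two triple-bonded carbons are C1, which carries the hydrogen, and C7, which carries the pyridine ring.

Now the fork. Each end of the azide has to bond to one of these carbons, and only two pairings exist. On the path named substituted carbon at terminal nitrogen, N3 bonds to C1 and N8 bonds to C7: `N#CC[N:3]=[N+:2]=[N-:8].c1ccc([C:7]#[CH:1])nc1>>N#CC[n:3]1[n:2][n:8][c:7](-c2ccccn2)[cH:1]1`. Its product is `N#CC[n:3]1[cH:1][c:7](-c2ccccn2)[n:8][n:2]1`. On the path named substituted carbon at substituted nitrogen, N3 bonds to C7 and N8 bonds to C1: `N#CC[N:3]=[N+:2]=[N-:8].c1ccc([C:7]#[CH:1])nc1>>N#CC[n:3]1[n:2][n:8][cH:1][c:7]1-c1ccccn1`. Its product is `N#CC[n:3]1[n:2][n:8][cH:1][c:7]1-c1ccccn1`. Each product, as drawn, has a five-membered ring of three nitrogens and two carbons. The ring carbon with the pyridine ring is bonded to N8 in the one product and to N3 in the other.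

That leaves several questions open. How long are the new bonds at each transition state? How high is each barrier? And in what do the two transition states differ? A word on terms before we look: bond orders are Wiberg bond orders in the IAO basis and charges are IAO charges, at B3LYP-D3(BJ)/def2-SVP.

Start with the pairing that puts C7 on N8. The saddle point shows 2.16 Å for N3-C1 and 2.26 Å for N8-C7 at the transition state of the substituted carbon at terminal nitrogen path. Now turn to the pairing that puts C7 on N3. Here the optimised structure has 2.21 Å for N3-C7 and 2.17 Å for N8-C1 at the transition state of the substituted carbon at substituted nitrogen path.

How high must each path go from the separated azide and alkyne? For everything that comes now, energies are given in electronic energy at ωB97M-V/def2-TZVP//B3LYP-D3(BJ)/def2-SVP in the gas phase, unless something else is named, and a barrier is counted from the separated molecules. Setting the two paths beside each other, from the substituted carbon at substituted nitrogen path to the substituted carbon at terminal nitrogen path the barrier in electronic energy above the separated molecules at ωB97M-V/def2-TZVP//B3LYP-D3(BJ)/def2-SVP in the gas phase goes up by 3.5 kcal/mol, from 15.5 kcal/mol to 19.0 kcal/mol. With that gap in hand, the substituted carbon at substituted nitrogen path is favoured over the substituted carbon at terminal nitrogen path, of the paths computed.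

Do the two products account for anything here? Look at the whole reaction. The reaction energy in electronic energy between the separate, relaxed molecules of the two sides at ωB97M-V/def2-TZVP//B3LYP-D3(BJ)/def2-SVP in the gas phase on the substituted carbon at substituted nitrogen path, -78.5 kcal/mol, and that on the substituted carbon at terminal nitrogen path, -78.6 kcal/mol, are about the same.

Back to the transition states, one question at a time. Where do they stand along their paths? The transition state is early in both paths. Do the two new bonds keep pace with each other on each path? At the transition state of the substituted carbon at terminal nitrogen path, N3-C1 and N8-C7 are about equally far along. For the other pairing, N8-C1 and N3-C7 are about equally far along at the transition state of the substituted carbon at substituted nitrogen path.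

Now compare the two distances within each structure. Taking the pairing with C1 on N3, N8-C7 at the transition state of the substituted carbon at terminal nitrogen path, 2.26 Å, is longer than N3-C1, 2.16 Å. Taking the pairing with C1 on N8, N8-C1 at the transition state of the substituted carbon at substituted nitrogen path, 2.17 Å, is shorter than N3-C7, 2.21 Å.

What about the charges? Begin with the two azide ends: the two paths are about the same in the charge on N3 and the charge on N8, all at the transition state. The alkyne carbons are the atoms left to inspect. The calculation has C1 with a charge of -0.16 e at the transition state of the substituted carbon at terminal nitrogen path, alongside C7 with a charge of -0.04 e. Across the fork, the rival structure has C1 with a charge of -0.21 e at the transition state of the substituted carbon at substituted nitrogen path, alongside C7 with a charge of -0.02 e.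

One last question remains for you to weigh: how do the barriers look with the method behind the optimised structures? The barrier in electronic energy above the separated molecules at B3LYP-D3(BJ)/def2-SVP in the gas phase on the substituted carbon at terminal nitrogen path, 13.7 kcal/mol, is higher than that on the substituted carbon at substituted nitrogen path, 8.8 kcal/mol.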